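A chlorine atom and an ester group mark the two partners of `O=[C:2]=[CH:5]Cl.COC(=O)[CH:1]=[O:6]>>COC(=O)[C@@H:1]1[C@@H:5](Cl)[C:2](=O)[O:6]1`. In the ketene `O=[C:2]=[CH:5]Cl`, C5 carries one chlorine and one hydrogen. Its neighbour C2 carries no hydrogen and is bonded only to C5 and to the terminal oxygen, with a double bond to each. In the aldehyde `COC(=O)[CH:1]=[O:6]`, C1 carries one hydrogen and the methyl ester group, whose carbonyl carbon is bonded directly to C1. O6 is doubly bonded to C1 and has no other neighbour. Neither partner bears a formal charge. The product is `COC(=O)[C@@H:1]1[C@@H:5](Cl)[C:2](=O)[O:6]1`. As drawn, from left to right, this step is a [2+2] cycloaddition of a ketene with a carbonyl compound to a beta-lactone.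

The labels on the two sides of the arrow show which atoms find new partners. The chlorine-bearing carbon C5 joins the aldehyde carbon C1, and C5-C1 forms. The central ketene carbon C2 joins the aldehyde oxygen O6, and C2-O6 forms. These two new bonds belong to the same step. The double bond of the ketene between C2 and C5 is also involved: C5-C2 drops to a single bond. In the aldehyde, C1-O6 drops to a single bond. Every atom of both reactants reappears in the product, and nothing leaves.

The product contains a four-membered ring. Its atoms run from C1 to C5, on to C2, on to O6 and back to C1. Counting neighbours gives a quick check on this connectivity. C1 and C5 each go from three neighbours to four, C2 goes from two to three, and O6 goes from one to two. The substituents stay where they were. The chlorine and one hydrogen remain on C5, while the ester group and one hydrogen remain on C1, so these two groups stand on adjacent ring carbons. The terminal oxygen remains on C2 as a carbonyl oxygen outside the ring, and C2 is now bonded to two oxygens. C1 and C5 each carry four different groups in the product, and the structure as drawn defines the configuration at both.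

Energies are electronic, at B3LYP-D3(BJ)/def2-SVP in the gas phase, counted from the complex of the two partners; how far a bond has come means the share made of its change in Wiberg bond order between the path's two ends. The step has a barrier of 19.5 kcal/mol and a reaction energy of -31.6 kcal/mol. At the saddle point C5-C1 measures 2.34 Å (bond order 0.27) and C2-O6 measures 1.84 Å (bond order 0.38). There the two forming bonds have come 32% of their way on the mean; in its class, 342 steps computed alike, the median is 34% and eight of ten lie between 29% and 41%: this step lies inside that span. Up to a reaction energy of -30.7 kcal/mol, their median, these steps make up the more downhill half, with saddle points at a median of 32%; the other half at 36%: 4 points apart, the more downhill half the less far along, but step by step the tie is weak (a correlation of +0.33 between reaction energy and progress; under +0.50): in this class the two halves do not part clearly; this step is of the more downhill half. Beside two other classes computed alike, from the most downhill on, each with its median reaction energy and the median of how far the bonds have come at its saddle points: an addition of a singlet carbene to an alkyne (a cyclopropene forms), 45 steps: -66.8 kcal/mol, 26%; this step's class, 342 steps: -30.7 kcal/mol, 34%; a 1,5-shift of an acyl group between the two oxygens of an enol ester of a 1,3-dicarbonyl compound, 73 steps: +0.3 kcal/mol, 50%. Within 7 points of the median of this step's class: there lie eight of ten or more of its steps, and so much a next step of the class has to allow for.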